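A: From `[c:8]1(c2n(ncc2ccc1Cl)C[C@H](C)N)[Cl:3].c1ccc[n-:1]1>>n1cc2c(n1C[C@@H](N)C)[c:8](c(cc2)Cl)-[n:1]1cccc1.[Cl-:3]` the forecaster reasoned that the benzo ring would have no nitro or cyano group to hold negative charge.

B: What changes in the drawing?

A: C8-N1 forms and C8-Cl3 breaks, and the chloride ion is a product. C8 carries Cl3, and the neighbouring ring carbon carries the second chlorine. In the product the five-membered ring is bonded to C8 through N1, and the other chlorine stays on the benzo ring. The step is an attack of an anion at a halogen-bearing aromatic carbon.

B: What did the forecaster make of the attacking anion?

A: It thought the pyrrolide a moderate nucleophile. It expected the anion to push considerable charge into an unactivated ring.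

B: Anything to ease that?

A: The forecaster judged that the neighbouring chlorine would help a little. It expected the charge at the saddle point to spread over a large system. It judged chloride a much more stable anion than the pyrrolide.

B: And from those effects, a barrier?

A: The forecaster concluded that a stable addition intermediate would be unlikely. It concluded that the balance of these effects would fix its barrier.

B: And the two bonds at the saddle point?

A: The forecaster reasoned that C8-N1 would be clearly longer than its final length. It reasoned that the ring could not store the charge, so the leaving group should be departing. It expected C8-Cl3 to be stretched on those grounds.

B: Now the calculation. What stands behind its numbers?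

A: Behind geometries and energies stands OrbMol v2, which is a neural network potential. Numbers mean gas-phase free energy (1 atm, 298 K, low modes treated after Grimme), measured from the partners' complex, except where stated.

B: How high is the step?

A: The calculation arrives at a barrier that comes to 12.7 kcal/mol. The blind guess of 24.0 kcal/mol for the barrier proved 11.3 kcal/mol too high. The path was followed from a single starting conformer.

B: And the energy of the whole step?

A: The step comes with a -36.4 kcal/mol reaction energy between the minima at either end, where the products stay together as one complex.

B: What do the two bonds look like at the saddle point?

A: GFN2-xTB yielded the Wiberg bond orders and the charges. Here the calculation yields C8-N1 with a bond order of 0.37 at the transition state and C8-Cl3 with a bond order of 0.89.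

B: Which lengths go with those? Take the bond to nitrogen.

A: The optimised structures have a C8-N1 separation of 1.42 Å at the product end and C8-N1 at 2.00 Å at the saddle point. The guess of 1.87 Å for C8-N1 proved 0.13 Å too short.

B: And the bond to chlorine?

A: The computed structures have C8-Cl3 of length 1.72 Å at the start of the path and C8-Cl3 at 1.79 Å at the saddle. The guess of 2.12 Å for C8-Cl3 came out 0.33 Å too long. The potential aims to copy ωB97M-V in def2-TZVPD. The energy of the saddle point was lowered by three tenths of a kcal/mol, a shift fitted to DFT on similar steps.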